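On the board stands `C/[C:8]([CH3:7])=[CH:5]/[C:3](C)=[N:2]/c1ccccc1>>C[C:8](=[CH2:7])/[CH:5]=[C:3](/C)[NH:2]c1ccccc1`, and we start with what has to happen to H7: H7-N2 forms and H7-C7 breaks. The methyl carbon C7 gives up a hydrogen, and the nitrogen N2, which carries the phenyl group, takes it. Reading along the chain, we pass five heavy atoms: N2, C3, C5, C8 and C7. The drawing asks for more between the two ends of that chain: C7-C8 rises to a double bond, C8-C5 drops to a single bond, C5-C3 rises to a double bond and C3-N2 drops to a single bond. The phenyl group, the methyl group on C3 and the other methyl group on C8 stand on both sides of the arrow.

The step drawn here, read from left to right, is a [1,5] sigmatropic shift of hydrogen from a methyl group, cis to the imine carbon and facing the lone pair of nitrogen, to the nitrogen of a 1-azadiene, giving a dienamine.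

We optimise the saddle point and the minima on both sides at B3LYP-D3(BJ)/def2-SVP. The other two levels, M06-2X/def2-TZVP and ωB97X-D/def2-SVP, are single points on those structures. So we have three questions on the board. How high is the saddle point above the reactant? How far does that number differ from level to level? And what separates the product from the reactant?

What follows is electronic energy at B3LYP-D3(BJ)/def2-SVP in the gas phase, with each barrier counted from the reactant at its lowest located minimum, wherever nothing else is named.

In the calculation, carrying H7 over to N2 takes a 24.7 kcal/mol barrier at B3LYP-D3(BJ)/def2-SVP in the gas phase, in electronic energy, above the reactant at its lowest located minimum. Our first single point gives a 28.1 kcal/mol barrier at M06-2X/def2-TZVP//B3LYP-D3(BJ)/def2-SVP in the gas phase, in electronic energy, above the reactant at its lowest located minimum. Our second single point gives a 26.2 kcal/mol barrier at ωB97X-D/def2-SVP//B3LYP-D3(BJ)/def2-SVP in the gas phase, in electronic energy, above the reactant at its lowest located minimum.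

Now we turn to the other end of the path, the dienamine that carries the former H7 on N2. The optimisation level arrives at a 3.5 kcal/mol reaction energy at B3LYP-D3(BJ)/def2-SVP in the gas phase, in electronic energy, between the reactant and the product, each at its lowest located minimum. The first single point comes to a 3.4 kcal/mol reaction energy at M06-2X/def2-TZVP//B3LYP-D3(BJ)/def2-SVP in the gas phase, in electronic energy, between the reactant and the product, each at its lowest located minimum. The second single point comes to a 4.0 kcal/mol reaction energy at ωB97X-D/def2-SVP//B3LYP-D3(BJ)/def2-SVP in the gas phase, in electronic energy, between the reactant and the product, each at its lowest located minimum.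

Back at the saddle point, we set each single point beside the level that found the structures. How far apart do they stand? For the first of them, with B3LYP-D3(BJ)/def2-SVP as the reference, M06-2X/def2-TZVP//B3LYP-D3(BJ)/def2-SVP gives a barrier, counted from the reactant at its lowest located minimum, that is 3.4 kcal/mol higher, in electronic energy in the gas phase. For the second, with B3LYP-D3(BJ)/def2-SVP as the reference, ωB97X-D/def2-SVP//B3LYP-D3(BJ)/def2-SVP gives a barrier, counted from the reactant at its lowest located minimum, that is 1.5 kcal/mol higher, in electronic energy in the gas phase.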